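`C[N:8]([CH:2]=[O:1])[SiH:6](C)C>>C/[N:8]=[CH:2]/[O:1][SiH:6](C)C`

`CC[C:2](=[O:1])[N:8](C)[SiH:6](C)C>>CC/[C:2]([O:1][SiH:6](C)C)=[N:8]\C`

The two reactions drawn here belong to one class: read from left to right, each is a 1,3-shift of a silyl group from nitrogen to oxygen.

In both reactions a dimethylsilyl group, Si6 with its hydrogen and two methyl groups, stands on the amide nitrogen N8, which also bears a methyl group and the carbonyl carbon C2, and C2 is doubly bonded to O1. The hydrogen member starts from a silylated formamide, the ethyl member from a silylated propanamide. In each, Si6-O1 forms and Si6-N8 breaks. N8-C2 rises to a double bond and C2-O1 drops to a single bond. The one group changed is the group on C2: a hydrogen atom in the hydrogen member, an ethyl group in the ethyl member. C2 lies between N8 and O1, the two atoms that exchange the silyl group. The changed group sits next to both of these atoms, on the atom whose two bonds to them change order. Each product is a silyl imidate, with the silyl group on O1 and the methyl-bearing N8 doubly bonded to C2.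

The zero of both barriers is the reactant at its lowest located minimum; all barriers here are electronic energies in the gas phase; a gap is called only where it is larger than 1.0 kcal/mol; the geometries come from B3LYP-D3(BJ)/def2-SVP for both levels. For the hydrogen member the barrier at B3LYP-D3(BJ)/def2-SVP is 20.0 kcal/mol, for the ethyl member it is 17.5 kcal/mol, a gap of 2.5 kcal/mol with the ethyl member as the lower. At B3LYP-D3(BJ)/def2-TZVP one finds a barrier of 19.5 kcal/mol for the hydrogen member and of 16.8 kcal/mol for the ethyl member; the gap is 2.7 kcal/mol, and the lower barrier is the ethyl member's. The hydrogen member's barrier moves by -0.5 kcal/mol from B3LYP-D3(BJ)/def2-SVP to B3LYP-D3(BJ)/def2-TZVP, the ethyl member's by -0.7 kcal/mol; with its sign, as the ethyl member's barrier less the hydrogen member's, the gap reads -2.5 kcal/mol and then -2.7 kcal/mol: a move of 0.2 kcal/mol. Among 244 counted pairs that 171 reactions of the class form, the median size of a barrier's move is 0.5 kcal/mol, that of a gap's move 0.2 kcal/mol; 0.4 kcal/mol or less holds for eight of ten gaps; among the 162 pairs with a called gap at B3LYP-D3(BJ)/def2-SVP the order is the same at B3LYP-D3(BJ)/def2-TZVP for 150, the other way round for none and too close to call for 12; this pair is one of those counted. With a further pair of the class in view, the gap at B3LYP-D3(BJ)/def2-TZVP is estimated as the gap at B3LYP-D3(BJ)/def2-SVP, plus or minus 0.4 kcal/mol in eight cases of ten; the barriers themselves move at least twice as far: 0.5 kcal/mol in the median against 0.2 kcal/mol; what is counted is how the change of level carries through a pair, not the error of either level. For this pair the gap's move is 0.2 kcal/mol: within the 0.4 kcal/mol of eight in ten; the pair's order holds: the ethyl member has the lower barrier at B3LYP-D3(BJ)/def2-SVP and at B3LYP-D3(BJ)/def2-TZVP.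

How often such an estimate holds was counted on some computed cases of the class; for further cases it may hold less often.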